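Which bonds have to be made and broken in `[CH:3]#[N+:2][S-:7].CN(C)C(=O)[CH:5]=[C:4](C)C>>CN(C)C(=O)[C@@H:5]1[S:7][N:2]=[CH:3][C:4]1(C)C`? Two bonds form, C3-C4 and S7-C5. C4-C5, a double bond as drawn, drops to a single bond. C3-N2 is drawn as a triple bond on the left and as a double bond on the right. The new ring as drawn has five members: C3, C4, C5, S7 and N2. C5 carries the dimethylamide group, and C4 carries two methyl groups.

The step drawn here, read from left to right, is a 1,3-dipolar cycloaddition of a nitrile sulfide to an alkene.

A sceptic asks next what any barrier for this step rests on. The saddle point, which has the amide carbonyl group s-cis to the reacting C4-C5 double bond, and the minima on both sides were optimised at B3LYP-D3(BJ)/def2-SVP. Every other level here is a single point on those geometries. Three things remain open. How high is the barrier at the level of the geometry? What do the other levels give? And how large is the difference between each of them and the level of the geometry?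

What follows is electronic energy at B3LYP-D3(BJ)/def2-SVP in the gas phase wherever nothing else is named, with each barrier counted from the separated molecules. At the level of the geometry, the calculation gives a 4.6 kcal/mol barrier in electronic energy above the separated molecules at B3LYP-D3(BJ)/def2-SVP in the gas phase. The next single point yields a 9.5 kcal/mol barrier in electronic energy above the separated molecules at M06-2X/6-311+G(d,p)//B3LYP-D3(BJ)/def2-SVP in the gas phase. The remaining one, with its other basis set, yields an 11.2 kcal/mol barrier in electronic energy above the separated molecules at M06-2X/def2-TZVP//B3LYP-D3(BJ)/def2-SVP in the gas phase.

What must also be known is the energy of the whole change, from the two separate molecules to the ring. The level of the geometry has a reaction energy of -41.4 kcal/mol in electronic energy between the separate, relaxed molecules of the two sides at B3LYP-D3(BJ)/def2-SVP in the gas phase. The next single point has a reaction energy of -46.0 kcal/mol in electronic energy between the separate, relaxed molecules of the two sides at M06-2X/6-311+G(d,p)//B3LYP-D3(BJ)/def2-SVP in the gas phase. The remaining one has a reaction energy of -44.2 kcal/mol in electronic energy between the separate, relaxed molecules of the two sides at M06-2X/def2-TZVP//B3LYP-D3(BJ)/def2-SVP in the gas phase.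

Now the barrier again, and the size of each difference, taken in the same order of levels. In electronic energy in the gas phase, the change from B3LYP-D3(BJ)/def2-SVP to M06-2X/6-311+G(d,p)//B3LYP-D3(BJ)/def2-SVP raises the barrier, counted from the separated molecules, by 4.9 kcal/mol. The remaining level is the one with the other basis set. In electronic energy in the gas phase, the change from B3LYP-D3(BJ)/def2-SVP to M06-2X/def2-TZVP//B3LYP-D3(BJ)/def2-SVP raises the barrier, counted from the separated molecules, by 6.6 kcal/mol.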